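What stands on the reacting atoms before any bond is touched? In `C/[CH:1]=[N+:6](/C)[O-:9]`, C1 carries a methyl group and a hydrogen, N6 carries a methyl group and the formal positive charge, and O9, bonded to N6, carries the formal negative charge. In `CC(=O)N=[C:5]=[S:3]`, C5 is bonded to S3 and to a nitrogen, and that nitrogen bears the acetyl group.

Which bonds have to change? The drawn step tells us: `C/[CH:1]=[N+:6](/C)[O-:9].CC(=O)N=[C:5]=[S:3]>>CC(=O)/N=[C:5]1\[O:9][N:6](C)[C@H:1](C)[S:3]1`. C1-S3 forms and O9-C5 forms, while C1-N6 drops to a single bond and S3-C5 drops to a single bond. In the calculation the reacting atoms form a ring of five atoms at the saddle point. As drawn, from left to right, this step is a 1,3-dipolar cycloaddition of a nitrone to an isothiocyanate. This way round at the carbon-sulfur double bond is one of several ways in which these two partners could add: at either double bond of the isothiocyanate group, and either way round at each; calculation alone does not settle which way such partners take in an experiment.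

What has to be known next? The origin of the structures comes ahead of any energy: the saddle point and the minima on both sides were optimised at B3LYP-D3(BJ)/def2-SVP in gas phase, and every other level here is a single point on those geometries. How high is the saddle point, what separates the two sides, and how far do those numbers differ from level to level? The level is B3LYP-D3(BJ)/def2-SVP in the gas phase, the energies are given in electronic energy and a barrier is counted from the separated molecules, unless something else is named.

Start with the height. The saddle point has a barrier of 3.7 kcal/mol at B3LYP-D3(BJ)/def2-SVP in the gas phase, in electronic energy, above the separated molecules. Between the two sides lies a reaction energy of -16.1 kcal/mol at B3LYP-D3(BJ)/def2-SVP in the gas phase, in electronic energy, between the separate, relaxed molecules of the two sides.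

What does a second basis set give? The question goes to B3LYP-D3(BJ)/def2-TZVP. The saddle point now has a barrier of 9.1 kcal/mol at B3LYP-D3(BJ)/def2-TZVP//B3LYP-D3(BJ)/def2-SVP in the gas phase, in electronic energy, above the separated molecules. The two sides are parted by a reaction energy of -11.6 kcal/mol at B3LYP-D3(BJ)/def2-TZVP//B3LYP-D3(BJ)/def2-SVP in the gas phase, in electronic energy, between the separate, relaxed molecules of the two sides. From B3LYP-D3(BJ)/def2-SVP to B3LYP-D3(BJ)/def2-TZVP//B3LYP-D3(BJ)/def2-SVP the barrier, counted from the separated molecules, rises by 5.4 kcal/mol; both barriers are in electronic energy in the gas phase.

And a different method with a different basis set? That leaves M06-2X/6-31G(d). From B3LYP-D3(BJ)/def2-SVP to M06-2X/6-31G(d)//B3LYP-D3(BJ)/def2-SVP the barrier, counted from the separated molecules, falls by 2.4 kcal/mol; both barriers are in electronic energy in the gas phase. For the two sides, this single point gives a reaction energy of -25.5 kcal/mol at M06-2X/6-31G(d)//B3LYP-D3(BJ)/def2-SVP in the gas phase, in electronic energy, between the separate, relaxed molecules of the two sides. The saddle point itself has a barrier of 1.3 kcal/mol at M06-2X/6-31G(d)//B3LYP-D3(BJ)/def2-SVP in the gas phase, in electronic energy, above the separated molecules.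

One more question stays open: what does the count look like from a second starting point on the path? The calculation has a barrier of 12.7 kcal/mol at M06-2X/6-31G(d)//B3LYP-D3(BJ)/def2-SVP in the gas phase, in electronic energy, above the complex of the two partners. The depth of the complex is no sharp number here: in a double-zeta basis close partners borrow each other's basis functions, and that lowers both the complex and the transition state by a few kcal/mol against the separated molecules. Outside that comparison, for steps of this kind the more reliable ωB97M-V/def2-TZVP puts the reaction energy about 10 kcal/mol lower than B3LYP-D3(BJ)/def2-TZVP does, which would make it about -22 kcal/mol for this step.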